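`C/[N+:1]([O-:9])=[CH:2]/c1ccccc1Cl.C[C:3]#[CH:6]`

Five atoms make up the ring in which the bonds change at the saddle point of this step: N1, O9, C6, C3 and C2, as labelled in `C/[N+:1]([O-:9])=[CH:2]/c1ccccc1Cl.C[C:3]#[CH:6]>>C[N:1]1[O:9][CH:6]=[C:3](C)[C@H:2]1c1ccccc1Cl`. The step drawn here, read from left to right, is a 1,3-dipolar cycloaddition of a nitrone to an alkyne.

The three atoms C2, N1 and O9 come from the nitrone `C/[N+:1]([O-:9])=[CH:2]/c1ccccc1Cl`, and the two atoms C3 and C6 come from the alkyne `C[C:3]#[CH:6]`, which is propyne. In the nitrone, N1 carries a formal positive charge and O9 a formal negative one. N1 is joined to O9 by a single line, to C2 by a double line, and to a methyl group. C2 bears one hydrogen and a phenyl ring, with a chlorine atom on the ring carbon next to the point of attachment. In the alkyne, C3 and C6 are joined by a triple bond. C3 bears a methyl group, and C6 bears one hydrogen and stands at the end of the chain.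

Between these partners two bonds form. C2-C3 is a new bond, joining the aryl-bearing carbon of the nitrone to the methyl-bearing carbon of the alkyne. O9-C6 is a new bond, joining the oxygen to the hydrogen-bearing carbon of the alkyne. C2-N1 drops to a single bond, and C3-C6 drops to a double bond. No bond between these atoms breaks. N1 and O9 stay joined by a single line on both sides of the arrow, and the formal charges of the left side are gone on the right.

The product `C[N:1]1[O:9][CH:6]=[C:3](C)[C@H:2]1c1ccccc1Cl` is a neutral five-membered ring in which N1 and O9 stand next to each other and C6 and C3 are double-bonded. N1 keeps its methyl group, C3 its methyl group, C6 its hydrogen, and C2 its hydrogen and chlorophenyl ring. C2 stands between N1 and C3, so the aryl-bearing carbon has a methyl-bearing neighbour on either side. It is drawn as a stereocentre with a defined configuration. The chlorine atom stays on the phenyl ring, and no bond to it changes.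

The two drawn structures settle which atoms end up bonded; how far the new bonds have come at the saddle point is a matter for the calculation.

How far a bond has come means the share that it has made of its change in Wiberg bond order between the path's two ends; energies are electronic, at B3LYP-D3(BJ)/def2-SVP, in the gas phase, counted from the complex of the two partners. 19.9 kcal/mol is the barrier, -36.0 kcal/mol the reaction energy. The saddle point in numbers: C2-C3 2.24 Å (bond order 0.32) and O9-C6 2.02 Å (bond order 0.37). On the mean the two forming bonds have come 34% of their way at the saddle point; the 223 steps of its class computed alike show a median of 31%, eight of ten between 28% and 33%: this step lies at the upper edge of that span. Up to a reaction energy of -43.3 kcal/mol, their median, these steps make up the more downhill half, with saddle points at a median of 29%; the other half at 32%: in this class the bonds have come less far at the saddle points of the more downhill steps; this step is of the less downhill half. Beside two other classes computed alike, from the most downhill on, each with its median reaction energy and the median of how far the bonds have come at its saddle points: this step's class, 223 steps: -43.3 kcal/mol, 31%; a propargyl Claisen-type [3,3]-sigmatropic rearrangement to an allene, 120 steps: -24.9 kcal/mol, 38%; a [1,5]-sigmatropic shift of a silyl group around a cyclopentadiene ring, 152 steps: +1.4 kcal/mol, 51%.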